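`CC(C)O[C@@H:2]([CH2:3][CH:4]=[CH2:6])[CH:7]=[CH2:1]`

The ring in which the bonds change runs C1, C7, C2, C3, C4, C6. In the reactant `CC(C)O[C@@H:2]([CH2:3][CH:4]=[CH2:6])[CH:7]=[CH2:1]` five of its links are already there as bonds; only the link between C6 and C1, the two terminal methylene carbons of the vinyl and the allyl group, is open. C2 carries the isopropoxy group, the vinyl group and the allyl chain.

What has to happen along this ring? C6-C1 forms and C3-C2 breaks. C4-C3 rises to a double bond, and so does C2-C7. C6-C4 drops to a single bond, and so does C7-C1. The product is `CC(C)O/[CH:2]=[CH:7]/[CH2:1][CH2:6][CH:4]=[CH2:3]`, in which the oxygen stands on the new C2-C7 double bond and C4-C3 is a terminal alkene.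

What shape do the reacting atoms take at the saddle point? They form a ring of six atoms, a chair. This saddle point and the minima on both sides of it were optimised at B3LYP-D3(BJ)/def2-SVP in the gas phase. All other levels named below are single points on those structures.

How high is the barrier, and how does the number depend on the level at which it is evaluated? A convention comes before any energy: unless something else is named, an energy here is an electronic energy at B3LYP-D3(BJ)/def2-SVP in the gas phase, and a barrier is counted from the reactant at its lowest located minimum.

What does the dispersion term contribute at the level of the geometries? In the calculation, at B3LYP-D3(BJ)/def2-SVP, in electronic energy, the D3(BJ) dispersion term lowers the barrier, counted from the reactant at its lowest located minimum, by 3.3 kcal/mol.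

What does the step to another hybrid with the same dispersion term do? Here, set against B3LYP-D3(BJ)/def2-SVP, PBE0-D3(BJ)/def2-SVP//B3LYP-D3(BJ)/def2-SVP raises the barrier, counted from the reactant at its lowest located minimum, by 1.4 kcal/mol, both in electronic energy in the gas phase.

And the range-separated level? In this case, set against B3LYP-D3(BJ)/def2-SVP, ωB97X-D/def2-SVP//B3LYP-D3(BJ)/def2-SVP raises the barrier, counted from the reactant at its lowest located minimum, by 6.4 kcal/mol, both in electronic energy in the gas phase.

With the shifts told, which barriers stand beside them? For this chair saddle point, the barrier in electronic energy above the reactant at its lowest located minimum in the gas phase, always with the saddle point and the minima on both sides as optimised at B3LYP-D3(BJ)/def2-SVP, comes to 32.0 kcal/mol at B3LYP-D3(BJ)/def2-SVP, 35.2 kcal/mol at B3LYP/def2-SVP, 33.4 kcal/mol at PBE0-D3(BJ)/def2-SVP and 38.3 kcal/mol at ωB97X-D/def2-SVP.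

What remains is the energy between the two sides of the step. The level of the geometries gives a reaction energy in electronic energy between the separate, relaxed molecules of the two sides at B3LYP-D3(BJ)/def2-SVP in the gas phase that comes to -3.7 kcal/mol. Leaving the dispersion term out, one finds a reaction energy in electronic energy between the separate, relaxed molecules of the two sides at B3LYP/def2-SVP//B3LYP-D3(BJ)/def2-SVP in the gas phase that comes to -4.2 kcal/mol. The next level yields a reaction energy in electronic energy between the separate, relaxed molecules of the two sides at PBE0-D3(BJ)/def2-SVP//B3LYP-D3(BJ)/def2-SVP in the gas phase that comes to -4.4 kcal/mol. The remaining single points come out with a reaction energy in electronic energy between the separate, relaxed molecules of the two sides at ωB97X-D/def2-SVP//B3LYP-D3(BJ)/def2-SVP in the gas phase that comes to -3.9 kcal/mol.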